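`CC(C)(CC#N)[C:8]#[CH:1].C[BH:5]C>>CC(C)(CC#N)/[CH:8]=[CH:1]/[B:5](C)C`

`CC(C)(Br)[C:8]#[CH:1].C[BH:5]C>>CC(C)(Br)/[CH:8]=[CH:1]/[B:5](C)C`

Taken from left to right as drawn, the one reaction is a hydroboration of an alkyne by a free monomeric borane, boron and hydrogen adding to one side over four centres and so is the other.

The single change between the two structures is one group: the cyanomethyl member carries a cyanomethyl group, attached through its methylene carbon, where the bromo member carries a bromine atom. On the left-hand side of each reaction stand two separate molecules. One is a terminal alkyne, with C1 as its outer carbon and C8 as its inner carbon. The other is the borane, in which B5 bears two methyl groups and H5. On the right-hand side of each reaction stands one molecule, an alkene with the boron on C1 and the former H5 on C8. The right-hand side has two bonds that the left-hand side lacks, C1-B5 and C8-H5. The bond B5-H5 is gone, and C1-C8, drawn triple on the left-hand side, is drawn double on the right-hand side. The changed group stands on the saturated carbon bonded to C8, and it keeps that place on both sides. It therefore sits on no atom whose bonds change and next to none: the saturated carbon lies between the group and C8, and C8 lies between that carbon and C1.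

Either member's reaction energy is a difference between the separate, relaxed molecules of the two sides: right-hand side less left-hand side; lower means more negative or less positive, and a lower member is named only where the two differ by more than 1.0 kcal/mol; the four reaction energies are computed at B3LYP-D3(BJ)/def2-SVP for the gas phase; neither kind of energy has structures of its own: structures and harmonic frequencies are those of B3LYP-D3(BJ)/def2-SVP; free energy is meant at 298.15 K, with each molecule as an ideal gas at 1 atm; a product that is one molecule has less free motion than the two reactants had, and only the free energy counts that loss of entropy.

The cyanomethyl member has a reaction energy of -54.2 kcal/mol in electronic energy, the bromo member one of -56.8 kcal/mol; the difference comes to 2.6 kcal/mol, and the lower value belongs to the bromo member.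

The cyanomethyl member's reaction energy in free energy amounts to -38.9 kcal/mol, the bromo member's to -40.9 kcal/mol; the difference comes to 2.0 kcal/mol, and the lower value belongs to the bromo member.

Subtracting the cyanomethyl member's reaction energy from the bromo member's gives the energy of a formal exchange: the bromo member's reaction forwards, the cyanomethyl member's backwards.

The step from electronic energy to free energy changes the reaction energy of the cyanomethyl member by +15.3 kcal/mol and that of the bromo member by +15.9 kcal/mol; the difference between the two changes by 0.6 kcal/mol, from -2.6 kcal/mol to -2.0 kcal/mol.

The count for this class covers 75 pairs built from 50 reactions: the median shift of a reaction energy is 15.7 kcal/mol in size, the median change of a difference 0.5 kcal/mol; eight in ten differences change by 0.8 kcal/mol or less; 50 pairs can be ranked in electronic energy, and in free energy the ranking is unchanged in 47, reversed in none and lost, as too close, in 3; this pair was itself counted.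

In the case of one more pair from this class, carry the difference in electronic energy over unchanged; eight times out of ten the difference in free energy lies within 0.8 kcal/mol of that; in 47 of the 50 ranked pairs the lower member stays the same; for a single reaction energy the median shift is 15.7 kcal/mol, two times the difference's 0.5 kcal/mol or more; the 0.8 kcal/mol reflects how the differences scatter, not how accurate the harmonic treatment is.

This pair: a change of 0.6 kcal/mol in the difference, within the 0.8 kcal/mol that covers eight pairs in ten; in electronic energy as in free energy, the lower reaction energy belongs to the bromo member.

How often such an estimate holds was counted on some computed cases of the class; for further cases it may hold less often.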